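Start with the azide as drawn: `C[Si](C)(C)[N:8]=[N+:9]=[N-:4]`. A trimethylsilyl group sits on N8, N9 stands in the middle, and N4 at the far end carries no substituent at all. The other partner is `C=CC[CH:6]=[CH2:5]`. It has two double bonds, and the one that reacts is C5-C6. C5 is a bare methylene end with two hydrogens, while C6 carries one hydrogen and the allyl chain. That chain keeps its own double bond on both paths.

The azide can meet C5-C6 in two ways. One path goes by the name substituted carbon at terminal nitrogen, drawn as `C[Si](C)(C)[N:8]=[N+:9]=[N-:4].C=CC[CH:6]=[CH2:5]>>C=CC[C@@H:6]1[N:4]=[N:9][N:8]([Si](C)(C)C)[CH2:5]1`. Here N8-C5 forms and N4-C6 forms. The rival goes by the name substituted carbon at substituted nitrogen, drawn as `C[Si](C)(C)[N:8]=[N+:9]=[N-:4].C=CC[CH:6]=[CH2:5]>>C=CC[C@@H:6]1[N:8]([Si](C)(C)C)[N:9]=[N:4][CH2:5]1`. Here N8-C6 forms and N4-C5 forms. In each case N8-N9 drops to a single bond and C5-C6 drops to a single bond. At each transition state the reacting atoms form a ring of five atoms. Look at where the silyl group ends up. In `C=CC[C@H:6]1[CH2:5][N:8]([Si](C)(C)C)[N:9]=[N:4]1` N8 is bonded to the methylene carbon C5. In `C=CC[C@H:6]1[CH2:5][N:4]=[N:9][N:8]1[Si](C)(C)C` N8 is bonded to C6, the carbon with the allyl chain.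

The forecaster reasoned that the large silyl group would sit next to the allyl chain in a bond from N8 to C6. It reasoned that a bond from N8 to C5 would keep the silyl group away from that chain. The forecaster thought that the silyl group would act as a donor and make the azide the nucleophilic partner. The forecaster reasoned that the larger filled lobe would sit on N8 and that the larger accepting lobe would sit on C5. The forecaster judged that both lines of thought would send N8 to C5 and N4 to C6. The forecaster expected that the substituted carbon at terminal nitrogen path would have the lower barrier.

Now for the energies: here the level is ωB97M-V/def2-TZVP//B3LYP-D3(BJ)/def2-SVP in the gas phase, energies are told in electronic energy and a barrier is measured from the separated molecules, save where something else is named. The blind forecast that the substituted carbon at terminal nitrogen path would have the lower barrier does not hold: the barrier in electronic energy above the separated molecules at ωB97M-V/def2-TZVP//B3LYP-D3(BJ)/def2-SVP in the gas phase on the substituted carbon at terminal nitrogen path, 21.4 kcal/mol, and that on the substituted carbon at substituted nitrogen path, 22.3 kcal/mol, are about the same.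

The next thing to look at is the transition states themselves. Bond orders are Wiberg bond orders in the IAO basis, at B3LYP-D3(BJ)/def2-SVP. How far has each new bond come? For the bond from the silyl-bearing nitrogen to the methylene end, N8-C5 stands at 38% of its change in bond order at the transition state of the substituted carbon at terminal nitrogen path. For the bond from the bare nitrogen to the carbon with the chain, N4-C6 stands at 38% of its change in bond order. The same question goes to the opposite pairing of atoms. For the bond from the silyl-bearing nitrogen to the carbon with the chain, N8-C6 stands at 36% of its change in bond order at the transition state of the substituted carbon at substituted nitrogen path. For the bond from the bare nitrogen to the methylene end, N4-C5 stands at 40% of its change in bond order.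

Seen side by side, the transition state is early in both paths. The two paths are about the same in the mean share of their change in bond order that the two forming bonds have made and the synchronicity, all at the transition state.

The two five-membered rings can be compared as finished products too: the reaction energy in electronic energy between the separate, relaxed molecules of the two sides at ωB97M-V/def2-TZVP//B3LYP-D3(BJ)/def2-SVP in the gas phase on the substituted carbon at terminal nitrogen path, -26.0 kcal/mol, and that on the substituted carbon at substituted nitrogen path, -25.7 kcal/mol, are about the same. Back at the fork, the figure to keep in mind is the gap between the two transition states: the barrier in electronic energy above the separated molecules at ωB97M-V/def2-TZVP//B3LYP-D3(BJ)/def2-SVP in the gas phase of the substituted carbon at substituted nitrogen path and that of the substituted carbon at terminal nitrogen path lie 0.9 kcal/mol apart, which counts as about the same. As for the two ways of joining azide and alkene, the substituted carbon at terminal nitrogen path and the substituted carbon at substituted nitrogen path lie too close to name a winner. The level used for the geometries gives its own reading of the same pair: the barrier in electronic energy above the separated molecules at B3LYP-D3(BJ)/def2-SVP in the gas phase on the substituted carbon at substituted nitrogen path, 16.3 kcal/mol, is higher than that on the substituted carbon at terminal nitrogen path, 15.1 kcal/mol.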